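What does the step `CC(=O)[C:9]1=[C:6](C)[CH2:7][S@@:3](=O)[O:2][CH2:4]1>>CC(=O)[C:9]([C:6](C)=[CH2:7])=[CH2:4].O=[S:3]=[O:2]` cost, how long are its two breaking bonds at the transition state, and what does that transition state look like?

Seeing the structures, the forecaster thought of a six-membered ring that would lose sulfur dioxide and leave a diene. The ring as drawn runs from S3 to O2, C4, C9, C6 and C7 and closes back on S3, and S3 carries a further oxygen outside the ring. C9 bears the acetyl group, C6 bears the methyl group, and a double bond joins these two carbons. C4 and C7 are the two methylene carbons of the ring. Across the arrow, C7-S3 and C4-O2 break. C7-C6 and C9-C4 rise to double bonds, C6-C9 drops to a single bond, and O2-S3 rises to a double bond. The diene on the right keeps the acetyl group on C9 and the methyl group on C6, with C4 and C7 as its methylene ends. As drawn, from left to right, this step is a retro-hetero-Diels-Alder loss of sulfur dioxide from a sultine to a diene.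

The forecaster reasoned that C7-S3 was the longer and weaker of the two breaking bonds. It reasoned that sulfur was the more polarizable partner. On those grounds C7-S3 should stretch considerably further than C4-O2. The carbon-oxygen bond should stay largely intact as the sulfur end pulls away. Each bond was thought to start from roughly a normal single bond. For the barrier, the forecaster expected the acetyl group to conjugate with the new diene. The methyl group should add a small stabilisation. Both groups should lower the energy of the emerging diene, and that should pull the barrier down. The forecaster assumed an electronic energy change close to neutral with the bonds only partly broken, so the transition state should sit in the middle of the path.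

Now the calculation, beginning with the height of the climb. Unless something else is named, barriers are counted from the reactant at its lowest located minimum and given in electronic energy, in the gas phase, at ωB97M-V/def2-TZVP//B3LYP-D3(BJ)/def2-SVP. In the calculation, with the saddle point and the minima on both sides kept as optimised at B3LYP-D3(BJ)/def2-SVP, the barrier in electronic energy above the reactant at its lowest located minimum in the gas phase comes to 17.0 kcal/mol at B3LYP-D3(BJ)/def2-SVP, 16.6 kcal/mol at B3LYP-D3(BJ)/6-31G(d), 25.7 kcal/mol at M06-2X/6-31G(d), 19.1 kcal/mol at PBE0-D3(BJ)/def2-TZVP and 21.2 kcal/mol at ωB97M-V/def2-TZVP. The blind forecast of 19.0 kcal/mol for the barrier in electronic energy above the reactant at its lowest located minimum at ωB97M-V/def2-TZVP//B3LYP-D3(BJ)/def2-SVP in the gas phase came out 2.2 kcal/mol too low.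

The next question is the geometry of the saddle point. The optimised structures have C7-S3 at 1.89 Å at the reactant end of the path and C7-S3 at 2.29 Å at the transition state. The forecast of 2.55 Å for C7-S3 came out 0.26 Å too long. For the carbon-oxygen bond, the same structures have C4-O2 at 1.45 Å at the reactant end of the path and C4-O2 at 1.95 Å at the transition state. On that distance, the forecast of 2.00 Å for C4-O2 came out 0.05 Å too long, which counts as a hit. The guess that C7-S3 would stretch considerably further than C4-O2 does not hold, since C4-O2 lengthens more.

How far have the bonds come at the saddle point? The bond orders are of Wiberg's kind, in the IAO basis and the charges are IAO charges, at B3LYP-D3(BJ)/def2-SVP. The bond order of C7-S3 at the transition state, 0.40, and that of C4-O2, 0.41, are about the same. In the carbon frame, the saddle point has a bond order of 1.37 for C7-C6 at the transition state, a bond order of 1.40 for C9-C4 and a bond order of 1.34 for C6-C9. At the sulfur end, the same structure has a bond order of 1.10 for O2-S3. The charges on the departing unit run from O2 with a charge of -0.57 e at the reactant end of the path to O2 with a charge of -0.68 e at the transition state. Its sulfur runs from S3 with a charge of 1.25 e at the reactant end of the path to S3 with a charge of 1.26 e at the transition state. One methylene carbon runs from C7 with a charge of -0.40 e at the reactant end of the path to C7 with a charge of -0.35 e at the transition state. The other runs from C4 with a charge of -0.06 e at the reactant end of the path to C4 with a charge of -0.12 e at the transition state.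

C7-S3 has made 53% of its change in bond order. C4-O2 has made 55% of its change in bond order. The forecaster guessed that this bond would stay largely intact, but it is further broken than that. The two breaking bonds have made 54% of their change in bond order on average. The blind forecast that the transition state would be central holds: this is a central transition state.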